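`C/[N+:2]([CH2-:1])=[CH:3]/[C:6](C)=O.CCO[C:4]#[CH:5]`

Let me look at what is drawn. One molecule is built around N2. N2 carries a methyl group and a formal plus charge. C1 is a methylene end with a formal minus charge, bonded to N2. C3 is double-bonded to N2, holds one hydrogen and carries an acetyl group, with C6 as its carbonyl carbon. The other molecule is a terminal alkyne. C4 carries an ethoxy group. C5 carries a hydrogen. I write the whole change down: `C/[N+:2]([CH2-:1])=[CH:3]/[C:6](C)=O.CCO[C:4]#[CH:5]>>CCO[C:4]1=[CH:5][C@H:3]([C:6](C)=O)[N:2](C)[CH2:1]1`

Now I read the bonds off it. Two bonds form, C3-C5 and C1-C4. C5-C4 is triple in the alkyne and double in the product, and N2-C3 goes from double to single. The ethoxy group stays on C4. The acetyl group stays on C3. The product holds a five-membered ring with the nitrogen in it. As drawn, from left to right, this step is a 1,3-dipolar cycloaddition of an azomethine ylide to an alkyne.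

I have one saddle point for this step, and it has the acetyl carbonyl group s-cis to the reacting N2-C3 double bond. It and the minima on both sides were optimised at B3LYP-D3(BJ)/def2-SVP. Every other level here is a single point on those structures. I commit to three questions. How high is the barrier? What does each other level do to it? What is the reaction energy at each level?

I fix the convention now. What follows is electronic energy at B3LYP-D3(BJ)/def2-SVP in the gas phase, with each barrier counted from the separated molecules, wherever nothing else is named.

I take the shifts one at a time, and the basis set comes up first. With B3LYP-D3(BJ)/def2-SVP as the reference, B3LYP-D3(BJ)/def2-TZVP//B3LYP-D3(BJ)/def2-SVP gives a barrier, counted from the separated molecules, that is 2.9 kcal/mol higher, in electronic energy in the gas phase. Now I change the functional name, one after another. With B3LYP-D3(BJ)/def2-SVP as the reference, PBE0-D3(BJ)/def2-TZVP//B3LYP-D3(BJ)/def2-SVP gives a barrier, counted from the separated molecules, that is 1.3 kcal/mol higher, in electronic energy in the gas phase. Next name. With B3LYP-D3(BJ)/def2-SVP as the reference, ωB97M-V/def2-TZVP//B3LYP-D3(BJ)/def2-SVP gives a barrier, counted from the separated molecules, that is 2.9 kcal/mol higher, in electronic energy in the gas phase. One name remains. With B3LYP-D3(BJ)/def2-SVP as the reference, ωB97X-D/def2-TZVP//B3LYP-D3(BJ)/def2-SVP gives a barrier, counted from the separated molecules, that is 5.0 kcal/mol higher, in electronic energy in the gas phase.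

With the shifts down, I turn to the barriers themselves, in the same order. Keeping the structures of the saddle point and of the minima on both sides as B3LYP-D3(BJ)/def2-SVP gave them, the barrier in electronic energy above the separated molecules in the gas phase is 2.9 kcal/mol at B3LYP-D3(BJ)/def2-SVP, 5.8 kcal/mol at B3LYP-D3(BJ)/def2-TZVP, 4.2 kcal/mol at PBE0-D3(BJ)/def2-TZVP, 5.8 kcal/mol at ωB97M-V/def2-TZVP and 7.9 kcal/mol at ωB97X-D/def2-TZVP.

That leaves the two ends of the step. Where does the product side lie against the two starting molecules? I begin at the level of the structures, with a reaction energy of -78.3 kcal/mol at B3LYP-D3(BJ)/def2-SVP in the gas phase, in electronic energy, between the separate, relaxed molecules of the two sides. The step in basis set brings a reaction energy of -71.4 kcal/mol at B3LYP-D3(BJ)/def2-TZVP//B3LYP-D3(BJ)/def2-SVP in the gas phase, in electronic energy, between the separate, relaxed molecules of the two sides. Next comes a reaction energy of -82.6 kcal/mol at PBE0-D3(BJ)/def2-TZVP//B3LYP-D3(BJ)/def2-SVP in the gas phase, in electronic energy, between the separate, relaxed molecules of the two sides. Then I write down a reaction energy of -82.2 kcal/mol at ωB97M-V/def2-TZVP//B3LYP-D3(BJ)/def2-SVP in the gas phase, in electronic energy, between the separate, relaxed molecules of the two sides. I end with a reaction energy of -80.9 kcal/mol at ωB97X-D/def2-TZVP//B3LYP-D3(BJ)/def2-SVP in the gas phase, in electronic energy, between the separate, relaxed molecules of the two sides.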